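`COC(=O)[N:3]=[N+:6]=[N-:2].O=C1C=CC(=O)N1C[CH:7]=[CH2:5]`

The ring to watch has five atoms, N3, N6, N2, C7 and C5: these are the reacting atoms at the saddle point of `COC(=O)[N:3]=[N+:6]=[N-:2].O=C1C=CC(=O)N1C[CH:7]=[CH2:5]>>COC(=O)[N:3]1[N:6]=[N:2][C@H:7](CN2C(=O)C=CC2=O)[CH2:5]1`. As drawn, from left to right, this step is a 1,3-dipolar cycloaddition of an azide to an alkene.

Start with the left side of the arrow. The azide chain runs N3, N6, N2, with the ester group on N3. N6 stands in the middle and carries the positive formal charge, and N2 at the end carries the negative one. The other molecule has a double bond between C7 and C5: C5 is a methylene end, and C7 carries the methylene link to the nitrogen of a ring with two carbonyl groups.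

Now the right side. N3-C5 is a new bond and N2-C7 is a new bond, and the two close a ring of five atoms. N3-N6 drops to a single bond, and C5-C7 drops to a single bond. The ester group stays on N3, and the link to the ring with the two carbonyl groups stays on C7.

That much comes from the drawing alone. The calculation optimised the saddle point and the minima on both sides at B3LYP-D3(BJ)/def2-SVP, and each other level in this account is a single point on those geometries. How high is the barrier for this step? And what does a change of level do to that number, for this one saddle point?

Unless something else is named, barriers are counted from the separated molecules and given in electronic energy, in the gas phase, at B3LYP-D3(BJ)/def2-SVP.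

Take the other levels one at a time. For a change of basis set alone, with B3LYP-D3(BJ)/def2-SVP as the reference, B3LYP-D3(BJ)/6-31G(d)//B3LYP-D3(BJ)/def2-SVP gives a barrier, counted from the separated molecules, that is 1.3 kcal/mol lower, in electronic energy in the gas phase. Where both parts of the level's name change, with B3LYP-D3(BJ)/def2-SVP as the reference, M06-2X/def2-TZVP//B3LYP-D3(BJ)/def2-SVP gives a barrier, counted from the separated molecules, that is 10.3 kcal/mol higher, in electronic energy in the gas phase. Where the basis set stays and the functional changes, with B3LYP-D3(BJ)/def2-SVP as the reference, PBE0-D3(BJ)/def2-SVP//B3LYP-D3(BJ)/def2-SVP moves the barrier, counted from the separated molecules, by no more than 0.2 kcal/mol, in electronic energy in the gas phase: the two values count as about the same. Put that functional on another basis set, and with B3LYP-D3(BJ)/def2-SVP as the reference, PBE0-D3(BJ)/def2-TZVP//B3LYP-D3(BJ)/def2-SVP gives a barrier, counted from the separated molecules, that is 4.1 kcal/mol higher, in electronic energy in the gas phase. At the last level in this set both parts of the name change again, and with B3LYP-D3(BJ)/def2-SVP as the reference, ωB97X-D/6-311+G(d,p)//B3LYP-D3(BJ)/def2-SVP gives a barrier, counted from the separated molecules, that is 6.3 kcal/mol higher, in electronic energy in the gas phase.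

Now the barriers themselves, in the same order of levels. With the saddle point and the minima on both sides kept as optimised at B3LYP-D3(BJ)/def2-SVP, the barrier in electronic energy above the separated molecules in the gas phase comes to 12.6 kcal/mol at B3LYP-D3(BJ)/def2-SVP, 11.3 kcal/mol at B3LYP-D3(BJ)/6-31G(d), 22.9 kcal/mol at M06-2X/def2-TZVP, 12.8 kcal/mol at PBE0-D3(BJ)/def2-SVP, 16.7 kcal/mol at PBE0-D3(BJ)/def2-TZVP and 18.9 kcal/mol at ωB97X-D/6-311+G(d,p).

What about the other end of the path, the product against the two starting molecules? The geometry's own level puts the step at a reaction energy that comes to -31.2 kcal/mol between the separate, relaxed molecules of the two sides, in electronic energy at B3LYP-D3(BJ)/def2-SVP in the gas phase. Next in the order stands a reaction energy that comes to -33.6 kcal/mol between the separate, relaxed molecules of the two sides, in electronic energy at B3LYP-D3(BJ)/6-31G(d)//B3LYP-D3(BJ)/def2-SVP in the gas phase. Then comes a reaction energy that comes to -29.6 kcal/mol between the separate, relaxed molecules of the two sides, in electronic energy at M06-2X/def2-TZVP//B3LYP-D3(BJ)/def2-SVP in the gas phase. After it stands a reaction energy that comes to -38.8 kcal/mol between the separate, relaxed molecules of the two sides, in electronic energy at PBE0-D3(BJ)/def2-SVP//B3LYP-D3(BJ)/def2-SVP in the gas phase. The next entry is a reaction energy that comes to -33.4 kcal/mol between the separate, relaxed molecules of the two sides, in electronic energy at PBE0-D3(BJ)/def2-TZVP//B3LYP-D3(BJ)/def2-SVP in the gas phase. The order closes with a reaction energy that comes to -33.6 kcal/mol between the separate, relaxed molecules of the two sides, in electronic energy at ωB97X-D/6-311+G(d,p)//B3LYP-D3(BJ)/def2-SVP in the gas phase.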